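`CC(C)[C:7](=[O:3])[CH2:5][SiH3:2]`

In the ketone on the left, the carbonyl carbon C7 bears an isopropyl group and is joined to the methylene carbon C5; C5 bears the silyl group through its silicon Si2, and O3 is the carbonyl oxygen. The step as drawn is `CC(C)[C:7](=[O:3])[CH2:5][SiH3:2]>>CC(C)[C:7]([O:3][SiH3:2])=[CH2:5]`. The step drawn here, read from left to right, is a 1,3-shift of a silyl group from carbon to oxygen. Si2-O3 forms and Si2-C5 breaks, while C5-C7 rises to a double bond and C7-O3 drops to a single bond.

From the structures alone, the forecaster reasoned that the carbon-silicon bond would be largely broken before the oxygen-silicon bond was fully made. It expected the oxygen lone pair to reach silicon only awkwardly from the back side of the departing carbon. The forecaster thought that silicon could expand its coordination, and that this would partly offset the cost of the bridged arrangement. For the overall balance, the forecaster reasoned that the oxygen-silicon bond would be so much stronger than the carbon-silicon bond that the product should be clearly favoured. It expected the terminal alkene to be less stabilised than the ketone it replaces, and that this would trim the gain.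

Two questions remain: how high the climb to the saddle point is, and where the step ends. For the energies that follow, unless something else is named, barriers are counted from the reactant at its lowest located minimum and given in electronic energy, in the gas phase, at ωB97M-V/def2-TZVP//B3LYP-D3(BJ)/def2-SVP. The calculation gives a 28.1 kcal/mol barrier at ωB97M-V/def2-TZVP//B3LYP-D3(BJ)/def2-SVP in the gas phase, in electronic energy, above the reactant at its lowest located minimum. The blind forecast of 38.0 kcal/mol for the barrier in electronic energy above the reactant at its lowest located minimum at ωB97M-V/def2-TZVP//B3LYP-D3(BJ)/def2-SVP in the gas phase turned out 9.9 kcal/mol too high. With zero-point energy included, the step has a 27.5 kcal/mol barrier at ωB97M-V/def2-TZVP//B3LYP-D3(BJ)/def2-SVP in the gas phase, in electronic energy with zero-point energy, above the reactant at its lowest located minimum. The enthalpy entry is a 27.0 kcal/mol barrier at ωB97M-V/def2-TZVP//B3LYP-D3(BJ)/def2-SVP in the gas phase, in enthalpy, above the reactant at its lowest located minimum. Free energy comes next, with a 28.5 kcal/mol barrier at ωB97M-V/def2-TZVP//B3LYP-D3(BJ)/def2-SVP in the gas phase, in free energy (harmonic, 1 atm), above the reactant at its lowest located minimum. The treatment of low modes brings a 28.3 kcal/mol barrier at ωB97M-V/def2-TZVP//B3LYP-D3(BJ)/def2-SVP in the gas phase, in free energy (low modes after Grimme, 1 atm), above the reactant at its lowest located minimum. The standard state of a free energy for dissolved species names the reference concentration at which each species is counted. Referred to that state, the two treatments stand at a 28.5 kcal/mol barrier at ωB97M-V/def2-TZVP//B3LYP-D3(BJ)/def2-SVP in the gas phase, in free energy (harmonic, 1 M), above the reactant at its lowest located minimum and a 28.3 kcal/mol barrier at ωB97M-V/def2-TZVP//B3LYP-D3(BJ)/def2-SVP in the gas phase, in free energy (low modes after Grimme, 1 M), above the reactant at its lowest located minimum.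

The path ends at a -8.9 kcal/mol reaction energy at ωB97M-V/def2-TZVP//B3LYP-D3(BJ)/def2-SVP in the gas phase, in electronic energy, between the minima at the two ends of the path. The calculation also yields a -6.3 kcal/mol reaction energy at B3LYP-D3(BJ)/def2-SVP in the gas phase, in electronic energy, between the minima at the two ends of the path. The step closes with a -7.7 kcal/mol reaction energy at ωB97M-V/def2-TZVP//B3LYP-D3(BJ)/def2-SVP in the gas phase, in electronic energy, between the reactant and the product, each at its lowest located minimum. The blind forecast of -14.0 kcal/mol for the reaction energy in electronic energy between the reactant and the product, each at its lowest located minimum at ωB97M-V/def2-TZVP//B3LYP-D3(BJ)/def2-SVP in the gas phase turned out 6.3 kcal/mol too low.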